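`COC(=O)[CH:1]=[N+:8]=[N-:4].COC(=O)C[C:2]#[CH:7]>>COC(=O)C[C:2]1=[CH:7][N:4]=[N:8][C@@H:1]1C(=O)OC`

`CC(=O)[CH:1]=[N+:8]=[N-:4].COC(=O)C[C:2]#[CH:7]>>COC(=O)C[C:2]1=[CH:7][N:4]=[N:8][C@H:1]1C(C)=O`

The two reactions drawn here belong to one class: read from left to right, each is a 1,3-dipolar cycloaddition of a diazo compound to an alkyne.

One group is all that differs between the two drawings: the methoxycarbonyl member has a methoxycarbonyl group on C1 of its diazo compound, and the acetyl member has an acetyl group on that carbon. The diazo part is a chain of three atoms, C1, N8 and N4. C1 carries one hydrogen besides the changed group, N8 is the central nitrogen with the formal plus charge, and N4 is the end nitrogen with the formal minus charge. The partner is the same in both members, a terminal alkyne: C7 is the end carbon with its hydrogen, and C2 carries a methylene that leads on to a methyl ester. In both reactions two bonds form, C1-C2 and N4-C7. C1-N8 drops to a single bond, and C2-C7, a triple bond in the alkyne, is a double bond in the product. The changed group sits directly on C1, one of the atoms that takes a new bond. Each product is a ring of five atoms, C1, C2, C7, N4 and N8, with a double bond between N4 and N8. C1 is now a ring carbon bearing one hydrogen and the changed group, and C2 bears the ester side chain.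

Electronic energy and the gas phase apply to every barrier here; gaps of 1.0 kcal/mol or less are left uncalled; the two barriers have the same kind of zero: the separated molecules; each structure is the one optimised at B3LYP-D3(BJ)/def2-SVP, whatever the level of its energy.

At B3LYP-D3(BJ)/def2-SVP one finds a barrier of 11.6 kcal/mol for the methoxycarbonyl member and of 10.8 kcal/mol for the acetyl member; at 0.8 kcal/mol apart the two are too close to call.

The methoxycarbonyl member's barrier stands at 16.2 kcal/mol and the acetyl member's at 15.1 kcal/mol at B3LYP-D3(BJ)/def2-TZVP; the acetyl member's is the lower by 1.1 kcal/mol.

The methoxycarbonyl member's barrier moves by +4.6 kcal/mol from B3LYP-D3(BJ)/def2-SVP to B3LYP-D3(BJ)/def2-TZVP, the acetyl member's by +4.3 kcal/mol; the acetyl member's barrier less the methoxycarbonyl member's makes a gap of -0.8 kcal/mol before the change and of -1.1 kcal/mol after, a move of 0.3 kcal/mol.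

With 560 pairs of 484 reactions of this class counted, the same change of level moves a barrier by 2.5 kcal/mol in the median and a pair's gap by 0.4 kcal/mol, sizes without sign; eight of ten gaps move by 1.0 kcal/mol or less; 403 of the pairs have a gap that is called at B3LYP-D3(BJ)/def2-SVP: at B3LYP-D3(BJ)/def2-TZVP the order is kept in 353 of these, turned round in 1 and too close to call in 49; the class's count takes in this pair too.

As for a further pair of this class, the gap at B3LYP-D3(BJ)/def2-SVP carries over to B3LYP-D3(BJ)/def2-TZVP as it is, within 1.0 kcal/mol in eight cases of ten; against a gap's 0.4 kcal/mol, a barrier's own median move is 2.5 kcal/mol: twice as much or more; none of these numbers says how accurate either level is.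

With 0.3 kcal/mol, the move of this pair's gap lies within the allowance of 1.0 kcal/mol; and an order that cannot be called at B3LYP-D3(BJ)/def2-SVP is called at B3LYP-D3(BJ)/def2-TZVP: the lower barrier is the acetyl member's.

How often such an estimate holds was counted on some computed cases of the class; for further cases it may hold less often.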